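`[OH:3][CH2:8][OH:5].CC[C:1](C)=[CH2:9]`

Six atoms make up the ring in which the bonds change: H3, O3, C8, O5, C1 and C9. The reaction as drawn is `[OH:3][CH2:8][OH:5].CC[C:1](C)=[CH2:9]>>[O:3]=[CH2:8].CC[C:1](C)([OH:5])[CH3:9]`. On the left stand the diol `OCO` and the alkene `C=C(C)CC`; on the right stand the aldehyde `C=O` and the tertiary alcohol `CCC(C)(C)O`. Every species on both sides is neutral as drawn.

Go round the ring the way you would push arrows on a scheme. The diol carbon C8 carries two oxygens, O3 and O5, and H3 sits on O3. In the alkene, C1 carries a methyl group and an ethyl group, and C9 is the methylene end of the double bond. Now compare the two sides. H3 has moved from O3 to C9, so H3-C9 is a new bond and O3-H3 is lost. O5 has moved from C8 to C1, so O5-C1 is a new bond and C8-O5 is lost. That leaves C8-O3, which rises to a double bond, and C1-C9, which drops to a single bond. So two bonds form and two break, all in one ring. C1 ends up carrying two methyl groups, an ethyl group and the hydroxyl group of O5.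

The drawing stops there, and the open questions begin. How high is the barrier? Where on the path does the transition state lie? How does C8-O5 stand at that point against H3-C9 and against O3-H3? And how many stages does the path have?

Some ground rules for the numbers come next. Unless something else is named, an energy here is an electronic energy at B3LYP-D3(BJ)/def2-SVP in the gas phase, and a barrier is counted from the complex of the two partners. Also, the bond orders are of Wiberg's kind, in the IAO basis. Each of the four bonds around H3 and O5 has a length and a bond order to read.

Take the calculated path at a point on the climb and read those four bonds. 26% into the stretch of the path in which the bonds change, the electronic energy at B3LYP-D3(BJ)/def2-SVP in the gas phase stands at 48.1 kcal/mol above the complex of the two partners; H3-C9 is 1.35 Å long (bond order 0.46), O5-C1 is 2.03 Å long (0.30), O3-H3 is 1.30 Å long (0.40), C8-O5 is 1.56 Å long (0.76).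

Now the transition state itself, and where to place it. The transition state lies at 30% of the stretch of the path in which the bonds change. As for its character, judged by how far the bond changes have come, the transition state is central. The climb to it comes out as a barrier in electronic energy above the complex of the two partners at B3LYP-D3(BJ)/def2-SVP in the gas phase that comes to 49.3 kcal/mol. Next to it stands a barrier in electronic energy above the complex of the two partners at ωB97M-V/def2-TZVP//B3LYP-D3(BJ)/def2-SVP in the gas phase that comes to 52.7 kcal/mol.

Then the question on C8-O5, the bond holding the two halves of the diol's oxygen transfer in place: how does it stand at the transition state? At the transition state, C8-O5 is less advanced than H3-C9, and O3-H3 is further along than C8-O5 at the transition state. And the number of stages? The path runs in one stage.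

Beyond the transition state the same four bonds are the ones to read again, with an eye on O3-H3 and C8-O5, the two that break.

50% into the stretch of the path in which the bonds change, the electronic energy at B3LYP-D3(BJ)/def2-SVP in the gas phase stands at 39.2 kcal/mol above the complex of the two partners; H3-C9 is 1.11 Å long (bond order 0.83), O5-C1 is 1.79 Å long (0.68), O3-H3 is 1.69 Å long (0.09), C8-O5 is 1.73 Å long (0.46). The point at 50% of that stretch is not the path's end: its energy stands 39.3 kcal/mol above the minimum at the product end of the path. The calculation gives a -0.1 kcal/mol reaction energy in electronic energy between the minima at the two ends of the path at B3LYP-D3(BJ)/def2-SVP in the gas phase.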